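`COC(=O)c1ccc(/[CH:1]=[CH:8]\[CH2:4][N:9]=[N+:7]=[N-:5])cc1`

Two bonds carry this step, N5-C1 and N9-C4, and you can read both off the drawing: `COC(=O)c1ccc(/[CH:1]=[CH:8]\[CH2:4][N:9]=[N+:7]=[N-:5])cc1>>COC(=O)c1ccc([C@H:1]([CH:8]=[CH2:4])[N:5]=[N+:7]=[N-:9])cc1`.

Start with those two: N5-C1 forms and N9-C4 breaks. What else do you see on the carbon chain? C4-C8 rises to a double bond and C8-C1 drops to a single bond, so the carbon-carbon double bond now ends at C4. And which nitrogen lands on C1? N5, the terminal atom at the other end of the chain N9, N7, N5. The benzene ring and its ester group keep all their bonds.

The step drawn here, read from left to right, is a [3,3]-sigmatropic shift of an allylic azide (Winstein rearrangement).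

Now you have two open questions. How high is the barrier for this step? And what does each of the other levels give for it? The saddle point and the minima on both sides were optimised at B3LYP-D3(BJ)/def2-SVP, and every other level you meet here is a single point on those geometries.

The setting, unless another is named: electronic energy, B3LYP-D3(BJ)/def2-SVP, the gas phase; a barrier is measured from the reactant at its lowest located minimum.

What do you get at the geometry's own level? The step faces a 26.6 kcal/mol barrier at B3LYP-D3(BJ)/def2-SVP in the gas phase, in electronic energy, above the reactant at its lowest located minimum. Now bring in the next level, and the calculation arrives at a 28.7 kcal/mol barrier at M06-2X/6-31G(d)//B3LYP-D3(BJ)/def2-SVP in the gas phase, in electronic energy, above the reactant at its lowest located minimum. The two remaining levels share a functional and differ in basis set. The first of them yields a 33.1 kcal/mol barrier at ωB97X-D/def2-SVP//B3LYP-D3(BJ)/def2-SVP in the gas phase, in electronic energy, above the reactant at its lowest located minimum. The second yields a 30.3 kcal/mol barrier at ωB97X-D/6-311+G(d,p)//B3LYP-D3(BJ)/def2-SVP in the gas phase, in electronic energy, above the reactant at its lowest located minimum.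

What about the two ends of the path? Keep the levels in the same order. The geometry's own level has a 3.1 kcal/mol reaction energy at B3LYP-D3(BJ)/def2-SVP in the gas phase, in electronic energy, between the reactant and the product, each at its lowest located minimum. Next comes a 2.1 kcal/mol reaction energy at M06-2X/6-31G(d)//B3LYP-D3(BJ)/def2-SVP in the gas phase, in electronic energy, between the reactant and the product, each at its lowest located minimum. The pair that shares a functional then brings a 2.3 kcal/mol reaction energy at ωB97X-D/def2-SVP//B3LYP-D3(BJ)/def2-SVP in the gas phase, in electronic energy, between the reactant and the product, each at its lowest located minimum, and after it a 1.9 kcal/mol reaction energy at ωB97X-D/6-311+G(d,p)//B3LYP-D3(BJ)/def2-SVP in the gas phase, in electronic energy, between the reactant and the product, each at its lowest located minimum.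

Now set each barrier against the one you started from. How big is each shift, and in which direction? Take the levels once more in the order you already know. With B3LYP-D3(BJ)/def2-SVP as the reference, M06-2X/6-31G(d)//B3LYP-D3(BJ)/def2-SVP gives a barrier, counted from the reactant at its lowest located minimum, that is 2.1 kcal/mol higher, in electronic energy in the gas phase. Moving to the pair that shares a functional, with B3LYP-D3(BJ)/def2-SVP as the reference, ωB97X-D/def2-SVP//B3LYP-D3(BJ)/def2-SVP gives a barrier, counted from the reactant at its lowest located minimum, that is 6.5 kcal/mol higher, in electronic energy in the gas phase. And for the remaining basis set, with B3LYP-D3(BJ)/def2-SVP as the reference, ωB97X-D/6-311+G(d,p)//B3LYP-D3(BJ)/def2-SVP gives a barrier, counted from the reactant at its lowest located minimum, that is 3.7 kcal/mol higher, in electronic energy in the gas phase.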